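Exam question: how does the step below run from its reactant end to its product end, where does its transition state lie, and in what order do its new bonds change?

The reactant end holds two separate molecules. The first is `C1C[N+:7]([O-:1])=[CH:2]C1`, a ring of five atoms in which N7 bears a positive formal charge, carries the negatively charged O1 and shares a double bond with C2, the one ring carbon with just a single hydrogen on it. The second is `C/[CH:5]=[CH:9]/C=O`, in which C5 and C9 share a double bond, C5 carries a methyl group and C9 carries a formyl group. The whole step reads `C1C[N+:7]([O-:1])=[CH:2]C1.C/[CH:5]=[CH:9]/C=O>>C[C@@H:5]1[C@H:2]2CCC[N:7]2[O:1][C@H:9]1C=O`.

Comparing the two sides, C2 is bonded to C5 in the product and O1 is bonded to C9, so two bonds form: C2-C5 and O1-C9. In the same step C2-N7 drops to a single bond, and C5-C9 drops to a single bond. The formal charges on N7 and O1 are gone from the drawn product. The atoms C2, C5, C9, O1 and N7 make up a new ring of five atoms, fused to the old ring through C2-N7, with the methyl group still on C5 and the formyl group still on C9.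

The step drawn here, read from left to right, is a 1,3-dipolar cycloaddition of a nitrone to an alkene.

The path comes next, and two conventions apply to it. Throughout, unless the sentence names something else, read every energy as electronic energy at B3LYP-D3(BJ)/def2-SVP in the gas phase and every barrier as measured from the complex of the two partners. Likewise, bond orders are Wiberg bond orders in the IAO basis and charges are IAO charges.

The atoms to watch are C2 and C5 in one pair, O1 and C9 in the other. In the calculation, the point at 1% of the stretch of the path in which the bonds change has an electronic energy at B3LYP-D3(BJ)/def2-SVP in the gas phase of 3.8 kcal/mol above the complex of the two partners, with 2.61 Å for C2-C5 (bond order 0.08), 2.60 Å for O1-C9 (0.05).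

Where does the transition state lie? 44% of the stretch of the path in which the bonds change lies before the transition state. Judged by how far the bond changes have come, the transition state is early. The saddle point stands at a 13.7 kcal/mol barrier above the complex of the two partners, in electronic energy at B3LYP-D3(BJ)/def2-SVP in the gas phase. Beside it stands a 17.8 kcal/mol barrier above the complex of the two partners, in electronic energy at ωB97M-V/def2-TZVP//B3LYP-D3(BJ)/def2-SVP in the gas phase. The transition state is endo, with the formyl group s-cis to the C5-C9 double bond, and the ring of its reacting atoms holds five atoms: C2, C5, C9, O1 and N7.

Do C2-C5 and O1-C9 change together or one after the other? Along the path C2-C5 changes before O1-C9. In numbers, C2-C5 is half changed at 43% of the stretch of the path in which the bonds change, and O1-C9 is half changed at 67% of that stretch. Along the path the bonds change in one stage.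

Turn again to C2-C5 and O1-C9: the point at 75% of the stretch of the path in which the bonds change has an electronic energy at B3LYP-D3(BJ)/def2-SVP in the gas phase of 5.7 kcal/mol above the complex of the two partners, with 1.63 Å for C2-C5 (bond order 0.87), 1.92 Å for O1-C9 (0.57).

The point at 75% of that stretch is not the path's end: its energy stands 17.7 kcal/mol above the minimum at the product end of the path. Overall the calculation gives a -12.0 kcal/mol reaction energy between the minima at the two ends of the path, in electronic energy at B3LYP-D3(BJ)/def2-SVP in the gas phase.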